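Start with what is drawn. The diene is `Cl[C:8]1=[CH:7]C[CH:5]=[CH:1]1`, a five-membered ring with a methylene group between C7 and C5. Its four reacting carbons run C7, C8, C1, C5, and the chlorine stands on C8, next to the terminus C7. The other terminus, C5, carries only hydrogen. The partner is `[CH2:3]=[C:2](Br)C=O`: its alkene carbon C2 bears both the bromine and the aldehyde group, while C3 is a plain methylene end.

With labels the whole step is `Cl[C:8]1=[CH:7]C[CH:5]=[CH:1]1.O=C[C:2](Br)=[CH2:3]>>O=C[C@@:2]1(Br)[C@H:5]2C[C@H:7]([C:8](Cl)=[CH:1]2)[CH2:3]1`. Two bonds form: C7-C3 is a new bond and C5-C2 is a new bond. Inside the diene, C7-C8 drops to a single bond, C1-C5 drops to a single bond, and C8-C1 rises to a double bond. In the alkene, C3-C2 drops to a single bond. The product `O=C[C@:2]1(Br)[CH2:3][C@@H:7]2C[C@H:5]1[CH:1]=[C:8]2Cl` is a bridged bicycle in which the chlorine stays on the remaining double bond and C2 has become a quaternary centre holding bromine and the aldehyde group. At the saddle point the reacting atoms form a ring of six atoms, the approach is exo, and the diene is s-cis, as its own ring requires.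

All structures, the saddle point and the minima on both sides, were optimised at B3LYP-D3(BJ)/def2-SVP; every other level named below is a single point on those geometries.

What a synthetic chemist wants from this is the height of the barrier. How high is it at the level of the geometry? What do the other levels make of the same saddle point? And by how much does each of them differ from the starting value? To fix the convention, what follows is electronic energy at B3LYP-D3(BJ)/def2-SVP in the gas phase wherever nothing else is named, with each barrier counted from the separated molecules.

At the geometry's own level the calculation finds a barrier in electronic energy above the separated molecules at B3LYP-D3(BJ)/def2-SVP in the gas phase that comes to 2.0 kcal/mol. Next in line comes a barrier in electronic energy above the separated molecules at B3LYP/6-31G(d)//B3LYP-D3(BJ)/def2-SVP in the gas phase that comes to 12.9 kcal/mol. The third entry is a barrier in electronic energy above the separated molecules at B3LYP-D3(BJ)/def2-TZVP//B3LYP-D3(BJ)/def2-SVP in the gas phase that comes to 6.5 kcal/mol. After that stands a barrier in electronic energy above the separated molecules at M06-2X/6-31G(d)//B3LYP-D3(BJ)/def2-SVP in the gas phase that comes to 6.1 kcal/mol. The last two entries are a barrier in electronic energy above the separated molecules at ωB97X-D/def2-SVP//B3LYP-D3(BJ)/def2-SVP in the gas phase that comes to 6.8 kcal/mol and a barrier in electronic energy above the separated molecules at ωB97X-D/def2-TZVP//B3LYP-D3(BJ)/def2-SVP in the gas phase that comes to 10.9 kcal/mol.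

The reaction energies get the same treatment. The geometry's own level yields a -30.5 kcal/mol reaction energy in electronic energy between the separate, relaxed molecules of the two sides at B3LYP-D3(BJ)/def2-SVP in the gas phase. Then come a -20.7 kcal/mol reaction energy in electronic energy between the separate, relaxed molecules of the two sides at B3LYP/6-31G(d)//B3LYP-D3(BJ)/def2-SVP in the gas phase and a -23.2 kcal/mol reaction energy in electronic energy between the separate, relaxed molecules of the two sides at B3LYP-D3(BJ)/def2-TZVP//B3LYP-D3(BJ)/def2-SVP in the gas phase. The computed value after these is a -35.5 kcal/mol reaction energy in electronic energy between the separate, relaxed molecules of the two sides at M06-2X/6-31G(d)//B3LYP-D3(BJ)/def2-SVP in the gas phase. The list closes with a -36.3 kcal/mol reaction energy in electronic energy between the separate, relaxed molecules of the two sides at ωB97X-D/def2-SVP//B3LYP-D3(BJ)/def2-SVP in the gas phase and a -29.6 kcal/mol reaction energy in electronic energy between the separate, relaxed molecules of the two sides at ωB97X-D/def2-TZVP//B3LYP-D3(BJ)/def2-SVP in the gas phase.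

Now the shifts of the barrier against the starting level, in the same order. Going from B3LYP-D3(BJ)/def2-SVP to B3LYP/6-31G(d)//B3LYP-D3(BJ)/def2-SVP, in electronic energy in the gas phase, raises the barrier, counted from the separated molecules, by 10.9 kcal/mol. Going from B3LYP-D3(BJ)/def2-SVP to B3LYP-D3(BJ)/def2-TZVP//B3LYP-D3(BJ)/def2-SVP, in electronic energy in the gas phase, raises the barrier, counted from the separated molecules, by 4.5 kcal/mol. Going from B3LYP-D3(BJ)/def2-SVP to M06-2X/6-31G(d)//B3LYP-D3(BJ)/def2-SVP, in electronic energy in the gas phase, raises the barrier, counted from the separated molecules, by 4.1 kcal/mol. Going from B3LYP-D3(BJ)/def2-SVP to ωB97X-D/def2-SVP//B3LYP-D3(BJ)/def2-SVP, in electronic energy in the gas phase, raises the barrier, counted from the separated molecules, by 4.8 kcal/mol. Going from B3LYP-D3(BJ)/def2-SVP to ωB97X-D/def2-TZVP//B3LYP-D3(BJ)/def2-SVP, in electronic energy in the gas phase, raises the barrier, counted from the separated molecules, by 9.0 kcal/mol.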